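Look at the drawing before anything else: `CS(=O)(=O)[N:4]=[N+:8]=[N-:3].C1COC([C:1]#[CH:6])O1>>CS(=O)(=O)[n:4]1[n:8][n:3][cH:6][c:1]1C1OCCO1`. In the azide, N4 carries the methanesulfonyl group, N8 stands in the middle of the nitrogen chain with a formal plus charge, and N3 is the open end with a formal minus charge. In the alkyne, C6 carries a hydrogen and C1 carries the acetal ring. That ring has five members, two of them oxygen, and it comes through the step untouched as drawn. Two bonds form: N4-C1 and N3-C6. The sulfonyl-bearing nitrogen therefore ends up bonded to the acetal-bearing carbon. The product holds a new five-membered ring of three nitrogens and two carbons.

As drawn, from left to right, this step is a 1,3-dipolar cycloaddition of an azide to an alkyne.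

As a synthetic chemist I want to know how much one barrier depends on the level behind it. The saddle point and the minima on both sides were optimised at B3LYP-D3(BJ)/def2-SVP, and each other level here is a single point on those structures. How high is the barrier at the level that found the geometry? What does each other level give for the barrier and the reaction energy, and how large is each shift?

Unless the sentence names something else, read every energy as electronic energy at B3LYP-D3(BJ)/def2-SVP in the gas phase and every barrier as measured from the complex of the two partners.

Starting from the level that found the structures, the calculation gives a barrier of 19.1 kcal/mol at B3LYP-D3(BJ)/def2-SVP in the gas phase, in electronic energy, above the complex of the two partners. For the whole step it has a reaction energy of -61.8 kcal/mol at B3LYP-D3(BJ)/def2-SVP in the gas phase, in electronic energy, between the minima at the two ends of the path.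

A single point with another functional on the same basis set gives a barrier of 18.3 kcal/mol at PBE0-D3(BJ)/def2-SVP//B3LYP-D3(BJ)/def2-SVP in the gas phase, in electronic energy, above the complex of the two partners. The whole step comes out with a reaction energy of -71.4 kcal/mol at PBE0-D3(BJ)/def2-SVP//B3LYP-D3(BJ)/def2-SVP in the gas phase, in electronic energy, between the minima at the two ends of the path. Set against the starting level, going from B3LYP-D3(BJ)/def2-SVP to PBE0-D3(BJ)/def2-SVP//B3LYP-D3(BJ)/def2-SVP, in electronic energy in the gas phase, moves the barrier, counted from the complex of the two partners, by 0.8 kcal/mol: the two values count as about the same.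

With a new functional and a new basis set, the saddle point has a barrier of 23.2 kcal/mol at M06-2X/6-311+G(d,p)//B3LYP-D3(BJ)/def2-SVP in the gas phase, in electronic energy, above the complex of the two partners. The two ends of the step stand apart by a reaction energy of -62.1 kcal/mol at M06-2X/6-311+G(d,p)//B3LYP-D3(BJ)/def2-SVP in the gas phase, in electronic energy, between the minima at the two ends of the path. As for the shift, going from B3LYP-D3(BJ)/def2-SVP to M06-2X/6-311+G(d,p)//B3LYP-D3(BJ)/def2-SVP, in electronic energy in the gas phase, raises the barrier, counted from the complex of the two partners, by 4.1 kcal/mol.

With yet another functional and basis set, on the same structures, the computed saddle point has a barrier of 24.7 kcal/mol at ωB97X-D/def2-TZVP//B3LYP-D3(BJ)/def2-SVP in the gas phase, in electronic energy, above the complex of the two partners. For the step as a whole there is a reaction energy of -61.9 kcal/mol at ωB97X-D/def2-TZVP//B3LYP-D3(BJ)/def2-SVP in the gas phase, in electronic energy, between the minima at the two ends of the path. Finally, going from B3LYP-D3(BJ)/def2-SVP to ωB97X-D/def2-TZVP//B3LYP-D3(BJ)/def2-SVP, in electronic energy in the gas phase, raises the barrier, counted from the complex of the two partners, by 5.6 kcal/mol.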